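`O=[C:7]=[CH:5]F.CC(C)(C)C[CH:1]=[O:2]`

C5-C1 and C7-O2 are the bonds to be made in `O=[C:7]=[CH:5]F.CC(C)(C)C[CH:1]=[O:2]>>CC(C)(C)C[C@H:1]1[C@H:5](F)[C:7](=O)[O:2]1`. As drawn, from left to right, this step is a [2+2] cycloaddition of a ketene with a carbonyl compound to a beta-lactone. No bond in the drawn structures breaks outright: C5-C7 drops to a single bond, and C1-O2 drops to a single bond. Each new bond joins an atom of the ketene to an atom of the aldehyde, C5 to C1 and C7 to O2.

The ketene is `O=[C:7]=[CH:5]F`. Its C7 stands between two double bonds, one to C5 and one to an oxygen atom that carries no label, and C7 bears no hydrogen. C5 bears one fluorine and one hydrogen, and the fluorine is the only substituent on the ketene apart from that hydrogen and the unlabelled oxygen. The aldehyde is `CC(C)(C)C[CH:1]=[O:2]`. Its C1 holds a double bond to O2, one hydrogen and a methylene group, and that methylene group carries a tert-butyl group. The methylene and tert-butyl groups take no part in the bond changes as drawn. Neither starting molecule contains a ring, and all the species are drawn neutral, with no formal charge on any atom.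

The product `CC(C)(C)C[C@H:1]1[C@H:5](F)[C:7](=O)[O:2]1` holds a new four-membered ring of C1, C5, C7 and O2, with O2 as the ring oxygen and the unlabelled oxygen as a carbonyl group on C7. C1 and C5 are now stereocentres, each drawn with a specified configuration; C5 carries the fluorine, and C1 carries the side chain.

On geometries from B3LYP-D3(BJ)/def2-SVP throughout: electronic energies in the gas phase, with barriers from the separated molecules. The barrier of this step: 6.3 kcal/mol at B3LYP-D3(BJ)/def2-SVP; 10.5 kcal/mol at ωB97M-V/def2-TZVP; the move, +4.2 kcal/mol. Among the 357 steps of its class computed alike the median move is +4.8 kcal/mol; between +3.5 kcal/mol and +6.6 kcal/mol lie eight of ten: this step lies inside that span. What to allow for on a next step of this class computed alike: 1.8 kcal/mol around the barrier at B3LYP-D3(BJ)/def2-SVP with the class's median added, as in eight of ten or more of these steps. Tried on this step: 11.1 kcal/mol expected, 10.5 kcal/mol found at ωB97M-V/def2-TZVP: off by 0.6 kcal/mol, inside the allowance.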